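What could the forecaster see? Two structures, the bonds that change, the level and the medium. What could it not see? Any number of the calculation. I write the step down as drawn, so that I reason from the same place: `C1CC[N:1](CC2CC2)C1.[CH3:9][Br:6]>>C1CC[N+:1](CC2CC2)([CH3:9])C1.[Br-:6]`.

As drawn, from left to right, this step is a Menshutkin reaction (an amine with an alkyl halide).

Partner A is `C1CC[N:1](CC2CC2)C1`, which bears N1, and partner B is `[CH3:9][Br:6]`, which bears Br6 and C9. I read the drawing now. The amine nitrogen carries a five-membered ring and a cyclopropylmethyl group. C9 carries three hydrogens and the bromine. N1-C9 forms. C9-Br6 breaks. The other bonds stay as drawn. On the right stand a nitrogen with a formal positive charge and a free bromide.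

Now the reasoning from the structures alone. I retell it step by step. The forecaster reasoned that a tertiary amine would be strongly nucleophilic. It reasoned that the ring would tie back two of the groups on the nitrogen. It thought the cyclopropylmethyl group would be compact at the point of attachment. The forecaster argued that the small ring would stand one bond removed from the approach. It assumed the methyl carbon would lie open to attack from the back. It expected bromide to be a good leaving group. The forecaster guessed a figure for the barrier over the encounter complex. It expected the carbon-bromine bond to be stretched beyond its normal length at the transition state. It expected the nitrogen-carbon bond to be still long there. It reasoned that both bonds would be changed to comparable degrees. It concluded that the transition state would be central.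

I commit that list to memory and open the calculation. The path has a single stage. I go straight to the saddle point. It carries a single imaginary frequency of 444i cm-1 and an angle N1-C9-Br6 of 178° at the transition state. The imaginary mode moves both bonds. N1-C9 makes up 57% of the stretching of the two forming and breaking bonds in the imaginary mode. C9-Br6 makes up 43% of the stretching of the two forming and breaking bonds in the imaginary mode.

Lengths now. I start with the bond that breaks. The path opens with C9-Br6 at 1.98 Å at the reactant end of the path. Then comes C9-Br6 at 2.33 Å at the transition state. The forecast of 2.45 Å for C9-Br6 is 0.12 Å longer than the calculated value and counts as a hit.

The forming bond is next. The optimised structure has N1-C9 at 2.26 Å. The forecast of 2.15 Å for N1-C9 is 0.11 Å shorter than the calculated value and counts as a hit. The path closes with N1-C9 at 1.50 Å at the product end of the path.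

Geometry done. I turn to the bonding. The charges are IAO charges and the bond orders are of Wiberg's kind, in the IAO basis, at B3LYP-D3(BJ)/ma-def2-SVP (with p functions on hydrogen). The saddle point has an N1-C9 bond order of 0.29 at the transition state and a C9-Br6 bond order of 0.60. N1-C9 has covered 30% of the way to its product bond order. C9-Br6 has covered 38% of the way to its product bond order. On average the two forming and breaking bonds stand at 34% of their change in bond order. The blind forecast that the transition state would be central does not hold: this is an early transition state.

Charge is my next step, each atom beside itself. For the nitrogen I read N1 with a charge of -0.26 e at the reactant end of the path, then N1 with a charge of -0.16 e at the transition state. For the methyl carbon I read C9 with a charge of -0.39 e at the reactant end of the path, then C9 with a charge of -0.28 e at the transition state. For the bromine I read Br6 with a charge of -0.14 e at the reactant end of the path, then Br6 with a charge of -0.52 e at the transition state. Now the two molecules as wholes. Partner A has given up 0.26 e of charge at the transition state. Partner B has taken up 0.26 e of charge at the transition state.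

That leaves the energies. Barriers are counted from the complex of the two partners; the geometries were optimised in that medium too; unless something else is named they are given in electronic energy with zero-point energy, in a conductor-like polarizable continuum model of acetonitrile, at ωB97M-V/def2-TZVP//B3LYP-D3(BJ)/ma-def2-SVP (with p functions on hydrogen).

I begin with the frontier orbitals. Partner A has the HOMO of partner A at -6.0 eV at B3LYP-D3(BJ)/ma-def2-SVP (with p functions on hydrogen). Partner B has the LUMO of partner B at -0.6 eV at B3LYP-D3(BJ)/ma-def2-SVP (with p functions on hydrogen). The gap from the HOMO of partner A to the LUMO of partner B at B3LYP-D3(BJ)/ma-def2-SVP (with p functions on hydrogen), 5.4 eV, is smaller than the gap from the HOMO of partner B to the LUMO of partner A at B3LYP-D3(BJ)/ma-def2-SVP (with p functions on hydrogen), 8.2 eV.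

What does it cost to bring each partner into shape? The electronic distortion energy of partner B at B3LYP-D3(BJ)/ma-def2-SVP (with p functions on hydrogen) in a conductor-like polarizable continuum model of acetonitrile, 14.2 kcal/mol, is larger than that of partner A, 0.5 kcal/mol. Against that stands an electronic interaction energy of -11.0 kcal/mol between the two distorted partners at the transition state at B3LYP-D3(BJ)/ma-def2-SVP (with p functions on hydrogen) in a conductor-like polarizable continuum model of acetonitrile. The 0.5 kcal/mol of electronic energy to distort partner A, the 14.2 kcal/mol of electronic energy to distort partner B and the electronic interaction energy of -11.0 kcal/mol between them add up to the barrier of 3.7 kcal/mol in electronic energy above the separated molecules at B3LYP-D3(BJ)/ma-def2-SVP (with p functions on hydrogen) in a conductor-like polarizable continuum model of acetonitrile.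

I want the balance of the whole step too. The step has a reaction energy in electronic energy with zero-point energy between the minima at the two ends of the path at ωB97M-V/def2-TZVP//B3LYP-D3(BJ)/ma-def2-SVP (with p functions on hydrogen) in a conductor-like polarizable continuum model of acetonitrile that comes to -24.2 kcal/mol.

One question remains, the height of the climb. The calculation arrives at a 12.5 kcal/mol barrier in electronic energy with zero-point energy above the complex of the two partners at ωB97M-V/def2-TZVP//B3LYP-D3(BJ)/ma-def2-SVP (with p functions on hydrogen) in a conductor-like polarizable continuum model of acetonitrile. The blind forecast of 22.0 kcal/mol for the barrier in electronic energy with zero-point energy above the complex of the two partners at ωB97M-V/def2-TZVP//B3LYP-D3(BJ)/ma-def2-SVP (with p functions on hydrogen) in a conductor-like polarizable continuum model of acetonitrile lies 9.5 kcal/mol over the calculated value.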